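`O=c1o[cH:8][cH:9][cH:1][c:7]1C(F)(F)F.FC(F)[C:4]#[CH:2]>>O=C1O[C@H:8]2[CH:9]=[CH:1][C@:7]1(C(F)(F)F)[CH:2]=[C:4]2C(F)F`

`O=c1o[cH:8][cH:9][cH:1][c:7]1C(F)(F)F.[CH:2]#[CH:4]>>O=C1O[C@H:8]2[CH:9]=[CH:1][C@:7]1(C(F)(F)F)[CH:2]=[CH:4]2`

The two reactions shown share their class: either one, taken from left to right as drawn, is a Diels-Alder reaction of a 2-pyrone with an alkyne.

Both reactions start from the same pyrone, a six-membered ring of one oxygen and five carbons, with the carbonyl carbon bonded to that oxygen. C8 is the ring carbon on the other side of the oxygen; C7, bonded to the carbonyl carbon, bears a trifluoromethyl group; C9 and C1 complete the ring between C8 and C7. The left-hand side of each reaction holds this pyrone and an alkyne, whose triple bond joins C2 and C4. The right-hand side of each holds one bridged molecule, in which C7 and C8 are linked by three bridges of two atoms each: C1 and C9, C2 and C4, and the carbonyl carbon with the ring oxygen. Two bonds form, C7-C2 and C8-C4. No bond breaks. C1-C9 rises to a double bond, C7-C1 and C9-C8 drop to a single bond, and C2-C4, triple on the left-hand side, is a double bond on the right-hand side. The two reactions differ in one group, the one on C4: the difluoromethyl member has a difluoromethyl group there on both sides, and the hydrogen member has a hydrogen atom. That group sits directly on an atom whose bonds change: on one end of the triple bond on the left-hand side, and on the carbon of the new C8-C4 bond on the right-hand side.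

Structures are not part of the comparison: reactants and products are those optimised at B3LYP-D3(BJ)/def2-SVP for both levels; either member's reaction energy is a difference between the separate, relaxed molecules of the two sides: right-hand side less left-hand side; a difference of 1.0 kcal/mol or less is too close to call; above that, the lower reaction energy is the more negative or less positive one; neither the kind of energy nor the medium changes: each number is an electronic reaction energy in the gas phase.

The reaction energies at B3LYP/def2-SVP are -34.2 kcal/mol (the difluoromethyl member) and -31.8 kcal/mol (the hydrogen member): a difference of 2.4 kcal/mol, and the difluoromethyl member lies lower.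

For the reaction energy at B3LYP-D3(BJ)/def2-SVP the calculation returns -42.7 kcal/mol for the difluoromethyl member and -38.8 kcal/mol for the hydrogen member; the difference comes to 3.9 kcal/mol, and the lower value belongs to the difluoromethyl member.

The hydrogen member's reaction energy less the difluoromethyl member's equals the energy of an exchange on paper, in which the hydrogen member's reaction runs forwards and the difluoromethyl member's backwards.

The shifts from B3LYP/def2-SVP to B3LYP-D3(BJ)/def2-SVP are -8.5 kcal/mol (the difluoromethyl member) and -7.0 kcal/mol (the hydrogen member): the difference goes from +2.4 kcal/mol to +3.9 kcal/mol, a change of 1.5 kcal/mol.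

The count for this class covers 550 pairs built from 320 reactions: a reaction energy shifts by 8.9 kcal/mol in the median, a difference by 1.2 kcal/mol (sizes only); eight in ten differences change by 2.3 kcal/mol at most; for the 433 pairs that can be ranked at B3LYP/def2-SVP, the ranking at B3LYP-D3(BJ)/def2-SVP is the same in 377, reversed in 4 and too close to call in 52; this pair is one of the pairs counted for the class.

Given a further pair from this class, take the difference as it stands at B3LYP/def2-SVP and use that value at B3LYP-D3(BJ)/def2-SVP: eight pairs out of ten stay within 2.3 kcal/mol; in 377 of the 433 ranked pairs the lower member stays the same; a difference changes by 1.2 kcal/mol in the median, a reaction energy on its own shifts by 8.9 kcal/mol: at least twice as much; whether either level is right in itself, these counts do not say.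

This pair: a change of 1.5 kcal/mol in the difference, within the 2.3 kcal/mol that covers eight pairs in ten; and the difluoromethyl member keeps the lower reaction energy from B3LYP/def2-SVP to B3LYP-D3(BJ)/def2-SVP.

How often such an estimate holds was counted on some computed cases of the class; for further cases it may hold less often.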